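How high is the barrier of this step, and how long are the two forming bonds at the saddle point: `[C:2](CSc1c2cnn(c2ncn1)Cc1ccccc1)#[CH:9].C1(CCCCC1)[N:6]=[N+:3]=[N-:4]>>n1c(SC[c:2]2[cH:9][n:4][n:3][n:6]2C2CCCCC2)c2cnn(Cc3ccccc3)c2nc1`?

The forecaster thought that both new bonds should form in one step. The forecaster was given the drawings, the changing bonds, the method and what was asked, but no number. It expected the alkyne to bend and the azide to lose its linearity at N3 at the saddle. It reasoned that neither partner was strongly activated, so the cost of that distortion should be the main part of the barrier. The forecaster judged the sulfanylmethyl group on C2 to be only weakly polarising, and it expected no strong electronic help from that group. It thought of the cyclohexyl group on the azide as a simple neutral alkyl group.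

The forecaster expected the cyclohexyl ring and the methylene on C2 to press on each other near the forming C2-N6 bond, and that contact should add to the barrier. It also reasoned that the large aromatic substrate might touch the cyclohexyl ring before reaction, and it expected part of that contact to be lost at the transition state, which would add to the barrier again. The forecaster concluded with one figure for the barrier. The forecaster reasoned that the terminal atoms C9 and N4 would meet with no penalty, so C9-N4 should be the further advanced bond. It expected C2-N6, between two substituted centres, to be the longer one.

In kind, the step is a cycloaddition of an azide to a terminal alkyne that gives the 1,5-triazole.

Structures and energies stem from the neural network potential OrbMol v2. The potential imitates ωB97M-V/def2-TZVPD. A small network taught on like steps at the potential's target DFT level corrected both geometries and energies. Here gas-phase electronic energy is meant, measured from the complex of both partners.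

How high is the climb, then? The computation shows a barrier of 24.4 kcal/mol, and the blind forecast of 26.0 kcal/mol for the barrier turned out 1.6 kcal/mol too high. The energy balance of the step is an energy change of -70.7 kcal/mol between the path's two minima. The start is one located arrangement of the partners, in one conformer, which need not be the lowest.

Now look inside the saddle point, bond by bond. Here GFN2-xTB gave the Wiberg bond orders and the charges. The alkyne carbons and the azide nitrogens come next, with C9-C2 with a bond order of 2.57 at the transition state, beside N6-N3 with a bond order of 1.49 and N3-N4 with a bond order of 2.04. For the forming bonds, the optimised structure shows C9-N4 with a bond order of 0.29 and C2-N6 with a bond order of 0.24. The substrate has given up electron density at the saddle point, and the cyclohexyl azide has taken up electron density at the transition state.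

Now the lengths, beginning with the finished ring. The product has C9-N4 measuring 1.35 Å at the end of the path and C2-N6 measuring 1.35 Å at the product end. At the saddle point, one forming bond shows C9-N4 of length 2.10 Å at the saddle, and the forecast of 2.05 Å for C9-N4 ended up 0.05 Å too short. The other shows C2-N6 of length 2.15 Å at the saddle, and the guess of 2.22 Å for C2-N6 came out 0.07 Å too long.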